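Notes to self on the breakdown of `O=[C:1]1[CH2:2][NH:7][O:8]1`. What the forecaster could see: the drawn structures, the list of bonds that change, the level and the medium. What it could not see: any number from the calculation.

The structures as drawn. The reactant is a ring of four atoms, C1, O8, N7 and C2, with a further oxygen outside the ring on C1. The labelled reaction is `O=[C:1]1[O:8][NH:7][CH2:2]1>>[NH:7]=[CH2:2].O=[C:1]=[O:8]`. C2-C1 breaks and N7-O8 breaks, which leaves `[CH2:2]=[NH:7]` and `O=[C:1]=[O:8]`. In the drawing C2-N7 rises to a double bond and C1-O8 rises to a double bond.

Now the reasoning from the structures alone. The forecaster reasoned that the bond between ring nitrogen and ring oxygen is weak because lone pairs on both atoms repel each other. It expected that bond to be the more stretched of the two at the saddle point. The carbon-carbon bond was thought to be an ordinary single bond, and its cleavage should pay only once the nitrogen lone pair starts on the imine and the oxygen lone pair starts on the second carbonyl. That bond should therefore be only moderately elongated, in the forecaster's view. The forecaster argued that the products would lie well below the ring, and it guessed a central transition state. For the barrier, the forecaster thought that a small ring with a weak bond and very stable products should not cost a large climb.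

On to the geometry. In the optimised structures the carbon-carbon bond starts with C2-C1 at 1.52 Å at the reactant end of the path, and the saddle point has C2-C1 at 1.73 Å at the transition state. For this distance, the forecast of 1.78 Å for C2-C1 is 0.05 Å longer than the calculated value and counts as a hit. The other breaking bond starts with N7-O8 at 1.48 Å at the reactant end of the path, and the saddle point has N7-O8 at 2.04 Å at the transition state. The forecast of 2.00 Å for N7-O8 is 0.04 Å shorter than the calculated value and counts as a hit.

Next question: how far has each bond come in terms of bond order? A convention is needed here: the charges are IAO charges and the bond orders are of Wiberg's kind, in the IAO basis, at B3LYP-D3(BJ)/def2-SVP. The computed saddle point shows a C2-C1 bond order of 0.60 at the transition state and an N7-O8 bond order of 0.35. The two bonds that gain order show a C2-N7 bond order of 1.27 and a C1-O8 bond order of 1.42. Expressed as progress, C2-C1 has covered 36% of the way to its product bond order, and N7-O8 has covered 63% of the way to its product bond order. For the pair, on average the two breaking bonds stand at 50% of their change in bond order. Where the saddle point sits along the path: the blind forecast that the transition state would be central holds: the transition state is central.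

Charges, reactant beside saddle point for the same atom. O8 carries -0.27 e on O8 at the reactant end of the path and then -0.44 e on O8 at the transition state. C1 carries 0.52 e on C1 at the reactant end of the path and then 0.59 e on C1 at the transition state.

Finally the energies. Convention for my later self: what follows is electronic energy at ωB97M-V/def2-TZVP on geometries from B3LYP-D3(BJ)/def2-SVP in the gas phase wherever nothing else is named, with each barrier counted from the minimum at the reactant end of the path. As for the shape of the profile, the path runs in one stage. The calculation yields a reaction energy in electronic energy between the minima at the two ends of the path at ωB97M-V/def2-TZVP//B3LYP-D3(BJ)/def2-SVP in the gas phase that comes to -50.2 kcal/mol. How high is the climb? On the geometry level itself there is a 30.5 kcal/mol barrier in electronic energy above the minimum at the reactant end of the path at B3LYP-D3(BJ)/def2-SVP in the gas phase. A second functional returns a 40.3 kcal/mol barrier in electronic energy above the minimum at the reactant end of the path at M06-2X/def2-TZVP//B3LYP-D3(BJ)/def2-SVP in the gas phase. The reference value for these notes is a 38.2 kcal/mol barrier in electronic energy above the minimum at the reactant end of the path at ωB97M-V/def2-TZVP//B3LYP-D3(BJ)/def2-SVP in the gas phase. On the height of the climb, the blind forecast of 29.0 kcal/mol for the barrier in electronic energy above the minimum at the reactant end of the path at ωB97M-V/def2-TZVP//B3LYP-D3(BJ)/def2-SVP in the gas phase lies 9.2 kcal/mol under the calculated value.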